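`CC[N+:5](=[CH2:1])[O-:9].C[C:8]#[C:2]C1CCC1`

The bonds that have to be made are C1-C2 and O9-C8, and the labelled reaction shows where they go: `CC[N+:5](=[CH2:1])[O-:9].C[C:8]#[C:2]C1CCC1>>CC[N:5]1[CH2:1][C:2](C2CCC2)=[C:8](C)[O:9]1`. C1 is the methylene end of `[CH2:1]=[N+:5]([O-:9])CC`, doubly bonded to N5, and O9 is the negatively charged oxygen on that nitrogen, which also bears the ethyl group. In `C[C:8]#[C:2]C1CCC1`, C2 carries the cyclobutyl ring and C8 the methyl group. No drawn bond has to break outright: C1-N5 drops to a single bond, and C2-C8, triple on the left, stands as a double bond on the right. N5, C1, C2, C8 and O9 then make up the five-membered ring of the product.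

As drawn, from left to right, this step is a 1,3-dipolar cycloaddition of a nitrone to an alkyne.

At the saddle point the reacting atoms form a ring of five atoms. This saddle point and the minima on both sides were optimised at B3LYP-D3(BJ)/def2-SVP in the gas phase; each other level below is a single point on those geometries. How high is the barrier at the geometry's own level, what is the reaction energy, and how far do the numbers differ at the other levels?

What follows is electronic energy at B3LYP-D3(BJ)/def2-SVP in the gas phase, with each barrier counted from the separated molecules, wherever nothing else is named. For this step the calculation gives a 9.8 kcal/mol barrier in electronic energy above the separated molecules at B3LYP-D3(BJ)/def2-SVP in the gas phase. The two sides are separated by a -48.1 kcal/mol reaction energy in electronic energy between the separate, relaxed molecules of the two sides at B3LYP-D3(BJ)/def2-SVP in the gas phase.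

Next in line is B3LYP/def2-SVP, the geometry's own level minus its dispersion term. Here the step has an 18.3 kcal/mol barrier in electronic energy above the separated molecules at B3LYP/def2-SVP//B3LYP-D3(BJ)/def2-SVP in the gas phase and a -39.5 kcal/mol reaction energy in electronic energy between the separate, relaxed molecules of the two sides at B3LYP/def2-SVP//B3LYP-D3(BJ)/def2-SVP in the gas phase. At B3LYP-D3(BJ)/def2-SVP, in electronic energy, the D3(BJ) dispersion term lowers the barrier, counted from the separated molecules, by 8.5 kcal/mol.

PBE0-D3(BJ)/def2-SVP stands on the same basis set. It yields an 8.6 kcal/mol barrier in electronic energy above the separated molecules at PBE0-D3(BJ)/def2-SVP//B3LYP-D3(BJ)/def2-SVP in the gas phase, alongside a -55.5 kcal/mol reaction energy in electronic energy between the separate, relaxed molecules of the two sides at PBE0-D3(BJ)/def2-SVP//B3LYP-D3(BJ)/def2-SVP in the gas phase. Going from B3LYP-D3(BJ)/def2-SVP to PBE0-D3(BJ)/def2-SVP//B3LYP-D3(BJ)/def2-SVP, in electronic energy in the gas phase, lowers the barrier, counted from the separated molecules, by 1.2 kcal/mol.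

M06-2X/6-31G(d) differs from the geometry's level in functional and in basis set. The step now shows an 11.5 kcal/mol barrier in electronic energy above the separated molecules at M06-2X/6-31G(d)//B3LYP-D3(BJ)/def2-SVP in the gas phase, with a -54.6 kcal/mol reaction energy in electronic energy between the separate, relaxed molecules of the two sides at M06-2X/6-31G(d)//B3LYP-D3(BJ)/def2-SVP in the gas phase. Going from B3LYP-D3(BJ)/def2-SVP to M06-2X/6-31G(d)//B3LYP-D3(BJ)/def2-SVP, in electronic energy in the gas phase, raises the barrier, counted from the separated molecules, by 1.7 kcal/mol.

The remaining two levels share one functional on two basis sets: ωB97X-D/def2-SVP and ωB97X-D/def2-TZVP. The first of these comes to a 12.2 kcal/mol barrier in electronic energy above the separated molecules at ωB97X-D/def2-SVP//B3LYP-D3(BJ)/def2-SVP in the gas phase and a -54.0 kcal/mol reaction energy in electronic energy between the separate, relaxed molecules of the two sides at ωB97X-D/def2-SVP//B3LYP-D3(BJ)/def2-SVP in the gas phase. Going from B3LYP-D3(BJ)/def2-SVP to ωB97X-D/def2-SVP//B3LYP-D3(BJ)/def2-SVP, in electronic energy in the gas phase, raises the barrier, counted from the separated molecules, by 2.4 kcal/mol. The second comes to a 16.5 kcal/mol barrier in electronic energy above the separated molecules at ωB97X-D/def2-TZVP//B3LYP-D3(BJ)/def2-SVP in the gas phase and a -47.3 kcal/mol reaction energy in electronic energy between the separate, relaxed molecules of the two sides at ωB97X-D/def2-TZVP//B3LYP-D3(BJ)/def2-SVP in the gas phase. Going from B3LYP-D3(BJ)/def2-SVP to ωB97X-D/def2-TZVP//B3LYP-D3(BJ)/def2-SVP, in electronic energy in the gas phase, raises the barrier, counted from the separated molecules, by 6.7 kcal/mol.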